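`O=[C:4]([N:6]=[N+:8]=[N-:7])[c:3]1cccc(Cc2ccccc2)c1`

Notes on this one, for later. Reading the left side as drawn: C4 is a carbonyl carbon, doubly bound to its oxygen, and its two other neighbours are the ring carbon C3 and N6, the inner nitrogen of an azide chain. The whole reactant is the acyl azide `[N-]=[N+]=NC(=O)c1cccc(Cc2ccccc2)c1`. With labels, the step is drawn as `O=[C:4]([N:6]=[N+:8]=[N-:7])[c:3]1cccc(Cc2ccccc2)c1>>[N:7]#[N:8].O=[C:4]=[N:6][c:3]1cccc(Cc2ccccc2)c1`.

The step drawn here, read from left to right, is a Curtius rearrangement.

The azide chain runs N6, N8, N7, with a formal plus charge on N8 and a formal minus charge on the end atom N7. C3 belongs to a benzene ring, and meta to C3 that ring bears a benzyl group: one methylene carbon joined to a second phenyl ring. The left side is one molecule and the right side is two. One product is dinitrogen, `[N:7]#[N:8]`, made up of N7 and N8 and carrying no formal charges. The other is the aryl isocyanate `O=[C:4]=[N:6][c:3]1cccc(Cc2ccccc2)c1`, in which C4 has two neighbours, its oxygen and N6, with a double bond to each. On the product side, C3-N6 is the new bond: the aryl carbon C3 passes from C4 to N6. C3-C4 is lost. N6-N8 breaks, which parts N8 and N7 from the rest as a separate molecule. C4-N6, a single bond on the left, rises to a double bond. N8-N7, drawn double in the azide, rises to a triple bond.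

By reaction energy is meant the difference between the separate, relaxed molecules of the two sides; the energies are electronic, in the gas phase; the geometries come from B3LYP-D3(BJ)/def2-SVP and stay the same at both levels. This step's reaction energy reads -43.9 kcal/mol at B3LYP-D3(BJ)/def2-SVP and -53.1 kcal/mol at ωB97M-V/def2-TZVP; that is a shift of -9.2 kcal/mol. For this class (224 counted steps), shifts run from -9.6 kcal/mol to -8.6 kcal/mol in eight cases of ten, with a median of -9.1 kcal/mol; among those counted, this step lies inside that span. On a further step of the class, the reaction energy at ωB97M-V/def2-TZVP is estimated as the one at B3LYP-D3(BJ)/def2-SVP less 9.1 kcal/mol, usually to within 0.5 kcal/mol, as far as that span reaches from the median; what the margin covers is the shift's spread among the counted steps, not the error of either level. For this step the rule yields -43.9 kcal/mol less 9.1 kcal/mol, that is -53.0 kcal/mol; at ωB97M-V/def2-TZVP the calculation gives -53.1 kcal/mol, a gap of 0.1 kcal/mol, inside the margin.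

How often such an estimate holds was counted on some computed cases of the class; for further cases it may hold less often.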